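At the reactant end of the path stands one open-chain molecule, and the change is drawn as `N#Cc1cccc(/[N:2]=[CH:4]/[CH:7]=[N+:8]=[N-:3])c1>>N#Cc1cccc(-[n:2]2[cH:4][cH:7][n:8][n:3]2)c1`. The discussion stays with this one path between the two drawn structures. On the left, a benzene ring carries two substituents, a cyano group and a chain attached through N2. N2 is doubly bonded to C4, C4 is singly bonded to C7, C7 is doubly bonded to N8, and N8 is doubly bonded to the terminal N3. N8 bears a formal positive charge and N3 a formal negative charge, while C4 and C7 each carry one hydrogen. N2 and N3 thus stand at the two ends of a chain of five atoms.

On the right, the benzene ring and its cyano group are drawn as before, and the chain has become a five-membered ring of three nitrogen atoms and two carbon atoms. In that ring N2 bears the benzene ring and is bonded to C4 and N3, N3 is bonded to N8, N8 to C7, and C7 to C4. The formal charges of the left side are absent from the right side. The one bond drawn as new is N2-N3.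

As drawn, from left to right, this step is a ring closure of an alpha-diazoimine to a 1,2,3-triazole.

The drawing leaves open the energy along the path and the place of its transition state. In what comes next, barriers are counted from the minimum at the reactant end of the path; unless something else is named they are given in electronic energy, in the gas phase, at B3LYP-D3(BJ)/def2-SVP. Throughout, charges are IAO charges and bond orders are Wiberg bond orders in the IAO basis.

The atoms to watch are N2 and N3: at 2% of the stretch of the path in which the bonds change the electronic energy at B3LYP-D3(BJ)/def2-SVP in the gas phase is 6.1 kcal/mol above the minimum at the reactant end of the path, with N2-N3 at 2.61 Å (bond order 0.13).

Where does the transition state lie? The transition state lies at 33% of the stretch of the path in which the bonds change. How high does it stand? The climb comes out as a 7.8 kcal/mol barrier in electronic energy above the minimum at the reactant end of the path at B3LYP-D3(BJ)/def2-SVP in the gas phase, and beside it stands a 10.0 kcal/mol barrier in electronic energy above the minimum at the reactant end of the path at ωB97M-V/def2-TZVP//B3LYP-D3(BJ)/def2-SVP in the gas phase. How far has the bond change come there? Judged by how far the bond change has come at the transition state, 22% (under 40% early, over 60% late), the transition state is early; the per cent of the stretch says where it lies on the way, which is another measure. The path runs in one stage.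

At which point of the stretch is N2-N3 half changed? N2-N3 is half changed at 63% of the stretch of the path in which the bonds change. Then look again at N2 and N3: at 73% of the stretch of the path in which the bonds change the electronic energy at B3LYP-D3(BJ)/def2-SVP in the gas phase is 2.6 kcal/mol above the minimum at the reactant end of the path, with N2-N3 at 1.75 Å (bond order 0.78).

At 73% of that stretch the path is not yet at its end: the energy there lies 19.0 kcal/mol above the minimum at the product end of the path. For the step as a whole the calculation gives a reaction energy of -16.4 kcal/mol in electronic energy between the minima at the two ends of the path at B3LYP-D3(BJ)/def2-SVP in the gas phase.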